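Study notes, furan series, one small ring that comes apart.

The position that varies is one carbon of a furan, the carbon next to the furan oxygen, and five groups are tried there: 4-(methoxycarbonyl)phenyl, 3,5-difluorophenyl, 4-nitrophenyl, benzyl and (trimethylsilyl)methyl. The other carbon next to that oxygen carries a five-membered ring, and this ring is where the bonds change. Take `COC(=O)c1ccc(-c2ccc(-[c:2]3[n:4][s:5][c:7](=O)[o:3]3)o2)cc1` as the model. Its ring runs C2, N4, S5, C7, O3 and back to C2, with C2 bonded to the furan and C7 bearing an exocyclic carbonyl oxygen. The labelled step is `COC(=O)c1ccc(-c2ccc(-[c:2]3[n:4][s:5][c:7](=O)[o:3]3)o2)cc1>>COC(=O)c1ccc(-c2ccc([C:2]#[N+:4][S-:5])o2)cc1.O=[C:7]=[O:3]`.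

All five members share this step. Two bonds break, C2-O3 and S5-C7, and no new bond forms. C7 and O3 leave with the carbonyl oxygen as carbon dioxide, drawn with C7-O3 as a double bond. C2, N4 and S5 stay on the furan as a chain, drawn with a triple bond between C2 and N4, a formal plus on N4 and a formal minus on S5.

The varied group touches none of the five ring atoms: the furan stands between it and C2. As drawn, the members fall into two groups. In the model above, in `O=c1oc(-c2ccc(-c3cc(F)cc(F)c3)o2)ns1` and in `O=c1oc(-c2ccc(-c3ccc([N+](=O)[O-])cc3)o2)ns1`, a benzene ring is bonded straight to the furan. These three differ in what that ring carries: an ester group opposite the furan link, two fluorine atoms in the two meta positions, or a nitro group opposite the link. In `O=c1oc(-c2ccc(Cc3ccccc3)o2)ns1` and `C[Si](C)(C)Cc1ccc(-c2nsc(=O)o2)o1`, a methylene carbon stands on the furan, bearing a phenyl ring in the first and a trimethylsilyl group in the second.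

What is open: how high is the climb for each member? Does the reaction energy move along with it? How far has each breaking bond come at the transition state? What happens to the S5-C7 distance there?

A word on the energies before any number: unless something else is named, an energy here is an electronic energy at ωB97M-V/def2-TZVP on geometries from B3LYP-D3(BJ)/def2-SVP in the gas phase, and a barrier is counted from the reactant at its lowest located minimum.

Begin with two members that have a benzene ring on the furan: the barrier in electronic energy above the reactant at its lowest located minimum at ωB97M-V/def2-TZVP//B3LYP-D3(BJ)/def2-SVP in the gas phase for the 4-(methoxycarbonyl)phenyl member, 43.6 kcal/mol, and that for the 3,5-difluorophenyl member, 43.9 kcal/mol, are about the same. Next pair: the barrier in electronic energy above the reactant at its lowest located minimum at ωB97M-V/def2-TZVP//B3LYP-D3(BJ)/def2-SVP in the gas phase for the benzyl member, 42.7 kcal/mol, is lower than that for the 4-nitrophenyl member, 44.3 kcal/mol. That leaves one member, and the lowest barrier in electronic energy above the reactant at its lowest located minimum at ωB97M-V/def2-TZVP//B3LYP-D3(BJ)/def2-SVP in the gas phase in the series is 39.5 kcal/mol, for the (trimethylsilyl)methyl member. Overall the calculation gives a range of 4.8 kcal/mol between the lowest and the highest value of the barrier in electronic energy above the reactant at its lowest located minimum at ωB97M-V/def2-TZVP//B3LYP-D3(BJ)/def2-SVP in the gas phase in the series.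

Now the reaction energy of each member. In rising order of the reaction energy in electronic energy between the separate, relaxed molecules of the two sides at ωB97M-V/def2-TZVP//B3LYP-D3(BJ)/def2-SVP in the gas phase: the (trimethylsilyl)methyl member, 21.7 kcal/mol, and the benzyl member, 21.8 kcal/mol, and the 4-(methoxycarbonyl)phenyl member, 22.1 kcal/mol, and the 3,5-difluorophenyl member, 22.2 kcal/mol, and the 4-nitrophenyl member, 22.4 kcal/mol, about the same.

Next, the two breaking bonds at the transition state. For the bookkeeping, charges are IAO charges and bond orders are Wiberg bond orders in the IAO basis, at B3LYP-D3(BJ)/def2-SVP. Which of C2-O3 and S5-C7 has come further? C2-O3 is further along than S5-C7 at the transition state of the 4-(methoxycarbonyl)phenyl member, and at the transition state of the (trimethylsilyl)methyl member, C2-O3 is further along than S5-C7. In numbers for the same two members, C2-O3 stands at 73% of its change in bond order at the transition state of the 4-(methoxycarbonyl)phenyl member, and C2-O3 stands at 74% of its change in bond order at the transition state of the (trimethylsilyl)methyl member. And the other bond, across all five? In rising order of the share of its change in bond order that S5-C7 has made at the transition state: the (trimethylsilyl)methyl member, 42%; the benzyl member, 50%, and the 4-(methoxycarbonyl)phenyl member, 51%, and the 3,5-difluorophenyl member, 52%, and the 4-nitrophenyl member, 52%, about the same.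

Where does each transition state sit on the path? The transition state of the 3,5-difluorophenyl member is late, the transition state of the benzyl member is late and the transition state of the 4-nitrophenyl member is late. Of the remaining two, the transition state of the 4-(methoxycarbonyl)phenyl member is late, and the transition state of the (trimethylsilyl)methyl member is central.

Does the charge on S5 change from member to member? In rising order of the charge on S5 at the transition state: the 3,5-difluorophenyl member, 0.10 e, and the 4-(methoxycarbonyl)phenyl member, 0.10 e, and the 4-nitrophenyl member, 0.11 e, and the benzyl member, 0.11 e, about the same; the (trimethylsilyl)methyl member, 0.15 e. The atoms that leave with carbon dioxide are worth a look too. The (trimethylsilyl)methyl member has C7 with a charge of 0.49 e at the transition state of the (trimethylsilyl)methyl member and O3 with a charge of -0.45 e. Beside them stand C7 with a charge of 0.52 e at the transition state of the 4-nitrophenyl member and O3 with a charge of -0.42 e.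

Last quantity: the length of the breaking S5-C7 bond. Among the members with a benzene ring on the furan, the calculation has S5-C7 measuring 2.22 Å at the transition state of the 4-(methoxycarbonyl)phenyl member, S5-C7 measuring 2.23 Å at the transition state of the 3,5-difluorophenyl member and S5-C7 measuring 2.24 Å at the transition state of the 4-nitrophenyl member. For the two with a methylene carbon on the furan, it has S5-C7 measuring 2.20 Å at the transition state of the benzyl member and S5-C7 measuring 2.10 Å at the transition state of the (trimethylsilyl)methyl member.

Does the S5-C7 distance at the transition state go along with the barrier?

Among the five members, in every pair that differs in both, the lower barrier in electronic energy above the reactant at its lowest located minimum at ωB97M-V/def2-TZVP//B3LYP-D3(BJ)/def2-SVP in the gas phase goes with the shorter S5-C7 distance at the transition state; in one further pair the barrier differs though that distance does not.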